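Bonds to make and break, read off `C[SiH:9](C)[O:6]/[CH:1]=[CH:2]\[CH:3]=[N:4]\c1ccncc1>>C[SiH:9](C)[N:4](c1ccncc1)/[CH:3]=[CH:2]\[CH:1]=[O:6]`: N4-Si9 forms and O6-Si9 breaks. As drawn, from left to right, this step is a 1,5-shift of a silyl group from oxygen to nitrogen. In the reactant the atoms O6, C1, C2, C3 and N4 form an open chain, with the silyl group on O6 at one end and a pyridine ring on N4 at the other. The silyl group is dimethylsilyl: Si9 carries two methyl groups and one hydrogen. O6 is a single-bonded oxygen between Si9 and C1, and C1 is double-bonded to C2. C3 is double-bonded to N4, which makes that end of the chain an imine. C1, C2 and C3 each carry one hydrogen. The ring on N4 is joined through the carbon opposite its ring nitrogen. Along the chain, C2-C1 drops to a single bond, C3-C2 rises to a double bond, N4-C3 drops to a single bond and C1-O6 rises to a double bond. In the product N4 bears Si9, C3 and the pyridine ring, and O6 is the aldehyde oxygen on C1. Counted from the reactant at its lowest located minimum: electronic energies, gas phase, geometries from B3LYP-D3(BJ)/def2-SVP throughout. This step's barrier reads 9.4 kcal/mol at M06-2X/def2-TZVP and 7.6 kcal/mol at ωB97M-V/def2-TZVP, a move by -1.8 kcal/mol. For that change the class's median is -1.2 kcal/mol over 64 steps computed alike; eight of ten lie between -1.8 kcal/mol and -0.7 kcal/mol; this step lies at the lower edge of that span. What carries over to a next step computed alike is the barrier at M06-2X/def2-TZVP plus the class's median, with an allowance of 0.6 kcal/mol, as an estimate of the barrier at ωB97M-V/def2-TZVP: in the class itself that held for eight of ten or more of the steps. Taken as it is, this step's barrier at M06-2X/def2-TZVP misses the one at ωB97M-V/def2-TZVP by 1.8 kcal/mol; the sum with the median, 8.2 kcal/mol, is 0.6 kcal/mol off, within the allowance. This step is itself among the 64 steps counted.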